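`C[C:6]#[N+:2][S-:1].C[C:7](C)=[CH:4]C=O>>C[C:6]1=[N:2][S:1][C@H:4](C=O)[C:7]1(C)C`

`C[C:6]#[N+:2][S-:1].C[C:7](C)=[CH:4]OC(F)(F)F>>C[C:6]1=[N:2][S:1][C@H:4](OC(F)(F)F)[C:7]1(C)C`

As drawn, from left to right, either reaction is a 1,3-dipolar cycloaddition of a nitrile sulfide to an alkene.

The two structures differ at a single place, the group on C4: a formyl group in the formyl member, a trifluoromethoxy group in the trifluoromethoxy member. In the formyl member, C4 is bonded to the carbonyl carbon of that group; in the trifluoromethoxy member, C4 is bonded to an oxygen atom, which carries a carbon with three fluorine atoms. The nitrile sulfide is the same in both reactions: a chain of C6, N2 and S1, with a methyl group on C6, a triple bond C6-N2, a formal positive charge on N2 and a formal negative charge on S1. In each alkene, C7 bears two methyl groups and is double-bonded to C4, which also bears one hydrogen. In both reactions, two new bonds form, C6-C7 and S1-C4, and no bond breaks outright. C7-C4 drops to a single bond, and C6-N2, triple as drawn in the reactant, is a double bond in the product. The changed group therefore sits directly on an atom that takes a new bond. Each product is a neutral five-membered ring of S1, N2, C6, C7 and C4, and the formyl or trifluoromethoxy group stays on C4.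

Two barriers that lie 1.0 kcal/mol or less apart count as too close to call; the geometries come from B3LYP-D3(BJ)/def2-SVP for both kinds of energy, the harmonic frequencies from the same level; a barrier means, for both members, the height above the separated molecules; every barrier below is computed at B3LYP-D3(BJ)/def2-SVP in the gas phase; the free energies are for 298.15 K, each molecule taken as an ideal gas at 1 atm; two freely moving molecules have become one body at the saddle point, which trades translation and rotation for vibration, and the free energy counts this trade where the electronic energy does not.

In electronic energy the calculation gives 5.8 kcal/mol for the formyl member and 9.9 kcal/mol for the trifluoromethoxy member: the two lie 4.1 kcal/mol apart, and the formyl member has the lower barrier.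

The formyl member comes to a barrier of 19.4 kcal/mol in free energy, the trifluoromethoxy member to one of 23.0 kcal/mol; the gap is 3.6 kcal/mol, and the lower barrier is the formyl member's.

With the change of the kind of energy the formyl member's barrier moves by +13.6 kcal/mol and the trifluoromethoxy member's by +13.1 kcal/mol; the trifluoromethoxy member's barrier less the formyl member's makes a gap of +4.1 kcal/mol before the change and of +3.6 kcal/mol after, a move of 0.5 kcal/mol.

Across 522 counted pairs of 364 reactions in this class, a single barrier moves by a median of 13.0 kcal/mol, the gap of a pair by a median of 0.5 kcal/mol, signs left aside; eight of ten gaps stay within 1.0 kcal/mol; the order that is called in electronic energy, in 284 pairs, stands in free energy in 229, is turned round in 1 and is too close to call in 54; the count takes in this pair too.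

With a further pair of the class in view, the estimate of the gap in free energy is the gap in electronic energy, to within 1.0 kcal/mol in eight cases of ten; the barriers themselves move at least twice as far: 13.0 kcal/mol in the median against 0.5 kcal/mol; these numbers leave aside how near the harmonic treatment comes to the truth.

This pair's gap moves by 0.5 kcal/mol, within the allowance of 1.0 kcal/mol; the pair's order holds: the formyl member has the lower barrier in electronic energy and in free energy.

How often such an estimate holds was counted on some computed cases of the class; for further cases it may hold less often.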